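A: Take the step as drawn: `CCC[C:3](=[O:9])/[CH:6]=[CH:2]\[O:4][Si:5](C)(C)C>>CCC/[C:3]([O:9][Si:5](C)(C)C)=[CH:6]/[CH:2]=[O:4]`. At first sight the forecaster thought of silicon passing from one oxygen to the other across the three-carbon bridge.

B: Name it, and read the bonds off the drawing.

A: As drawn, from left to right, this step is a 1,5-shift of a silyl group between the two oxygens of a silyl enol ether of a 1,3-dicarbonyl compound. O9-Si5 forms and O4-Si5 breaks. C2-O4 rises to a double bond and O9-C3 drops to a single bond. C3-C6 rises to a double bond and C6-C2 drops to a single bond.

B: What did the forecaster make of silicon?

A: The forecaster reasoned that silicon would expand readily to five coordination. It pictured a trigonal-bipyramidal silicon with the three methyl groups equatorial and the two oxygens apical.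

B: And the two oxygen-silicon distances?

A: The forecaster judged the two ends to be electronically similar. It expected the propyl group on C3 and the hydrogen on C2 to make a small difference. The forecaster concluded that the transition state should be close to symmetric. It expected the breaking O4-Si5 bond to be slightly shorter than the forming O9-Si5 bond.

B: How high did it put the climb?

A: The forecaster reasoned that silicon's ease with five neighbours and the conjugated unit between the oxygens would help. It thought that the pi system would still have to reorganise and that this would add to the barrier.

B: And the position of the transition state?

A: The forecaster assumed that the product would be roughly isoenergetic with the reactant. It concluded that the transition state should sit centrally along the path.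

B: Now the calculation. Is there a true saddle point?

A: The optimised structure has a single imaginary frequency of 112i cm-1. O9-Si5 makes up 49% of the stretching of the two forming and breaking bonds in the imaginary mode, and O4-Si5 makes up 51% of the stretching of the two forming and breaking bonds in the imaginary mode.

B: Take the bond that goes.

A: The path opens with O4-Si5 measuring 1.72 Å at the reactant end of the path. Next comes O4-Si5 measuring 1.95 Å at the transition state. The forecast of 1.98 Å for O4-Si5 is 0.03 Å longer than the calculated value and counts as a hit.

B: Its partner?

A: The incoming bond stands as O9-Si5 measuring 1.95 Å. The forecast of 2.05 Å for O9-Si5 is 0.10 Å longer than the calculated value and counts as a hit.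

B: Set the two side by side.

A: O9-Si5 at the transition state, 1.95 Å, and O4-Si5, 1.95 Å, are about the same.

B: And the far end?

A: The path closes with O9-Si5 measuring 1.72 Å at the product end of the path.

B: Energies, then.

A: Barriers are counted from the reactant at its lowest located minimum; unless something else is named they are given in electronic energy, in the gas phase, at ωB97M-V/def2-TZVP//B3LYP-D3(BJ)/def2-SVP. The calculation arrives at a reaction energy in electronic energy between the separate, relaxed molecules of the two sides at ωB97M-V/def2-TZVP//B3LYP-D3(BJ)/def2-SVP in the gas phase that comes to 0.0 kcal/mol. The step costs a barrier of 10.6 kcal/mol in electronic energy above the reactant at its lowest located minimum at ωB97M-V/def2-TZVP//B3LYP-D3(BJ)/def2-SVP in the gas phase. The blind forecast of 23.0 kcal/mol for the barrier in electronic energy above the reactant at its lowest located minimum at ωB97M-V/def2-TZVP//B3LYP-D3(BJ)/def2-SVP in the gas phase lies 12.4 kcal/mol over the calculated value.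

B: What does the electron count look like along the bridge?

A: By bond order is meant the Wiberg bond order in the IAO basis, by charge the IAO charge, at B3LYP-D3(BJ)/def2-SVP. The carbon chain carries C3-C6 with a bond order of 1.33 at the transition state and C6-C2 with a bond order of 1.39. The two carbon-oxygen bonds carry C2-O4 with a bond order of 1.44 and O9-C3 with a bond order of 1.42.

B: Charges on the three atoms of the transfer?

A: Silicon has 1.29 e on Si5 at the reactant end of the path and 1.25 e on Si5 at the transition state. The departing oxygen has -0.52 e on O4 at the reactant end of the path and -0.45 e on O4 at the transition state. The receiving oxygen has -0.46 e on O9 at the reactant end of the path and -0.47 e on O9 at the transition state.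

B: How far have the two silicon bonds come?

A: They stand as O9-Si5 with a bond order of 0.44 and O4-Si5 with a bond order of 0.44. O9-Si5 has made 62% of its change in bond order, and O4-Si5 has made 38% of its change in bond order. The two forming and breaking bonds have made 50% of their change in bond order on average. The blind forecast that the transition state would be central holds: this is a central transition state.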